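`NC(=O)[N:7](O)[CH2:9][CH3:8]`

Which bonds between H9, C8, C9 and N7 have to be made and broken in `NC(=O)[N:7](O)[CH2:9][CH3:8]>>[H]/[C-:9]=[N+:7](\O)C(N)=O.[CH4:8]`? What changes in this step is this: a carbon-hydrogen bond forms, a carbon-carbon bond breaks, a carbon-hydrogen bond breaks and a carbon-nitrogen single bond becomes a double bond; the class of this step holds steps that start from one molecule, taken from two public data sets and computed anew, that share one pattern of such changes with it. The class takes in which changing bonds share an atom and leaves out all else in a structure; in size the members go up to 10 non-hydrogen atoms.

What is the reactant? It is a urea with one substituted nitrogen, N7. N7 carries a hydroxyl group, the carbonyl carbon of the urea and an ethyl group, and the other nitrogen of the urea is an unsubstituted amino group. The ethyl group is joined to N7 through C9, a methylene carbon bearing H9 and a second hydrogen, and it ends in the methyl carbon C8.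

Where do the changes fall? C9 stands in three of the four changing bonds: C9-H9 breaks, C9-C8 breaks and C9-N7 rises to a double bond. C8 stands in two of them, C9-C8 and the new bond C8-H9.

What shape do the reacting atoms take at the saddle point? There, three of the four named atoms form a ring, and the other labelled atom lies outside it.

What is new in the products? One product is methane, made up of C8, its three methyl hydrogens and H9. The other has a new carbon-nitrogen double bond, with C9 bearing one hydrogen and a formal negative charge, and N7 bearing a formal positive charge.

Barriers from the minimum at the reactant end of the path, in electronic energy, in the gas phase, on geometries optimised at B3LYP-D3(BJ)/def2-SVP. This step's barrier reads 78.4 kcal/mol at M06-2X/def2-TZVP and 78.1 kcal/mol at ωB97M-V/def2-TZVP, a move by -0.3 kcal/mol. Over 94 steps of the class, computed alike, that change has a median of -0.3 kcal/mol; its middle eight tenths run from -1.1 kcal/mol to +1.1 kcal/mol: this step lies inside that span. The class's median move is small, -0.3 kcal/mol, so it is the allowance that counts; what carries over to a next step computed alike is the barrier at M06-2X/def2-TZVP plus the class's median, with an allowance of 1.4 kcal/mol, as an estimate of the barrier at ωB97M-V/def2-TZVP: eight of ten or more of the counted steps lay inside. This step's own barriers, 78.4 kcal/mol at M06-2X/def2-TZVP and 78.1 kcal/mol at ωB97M-V/def2-TZVP, differ by 0.3 kcal/mol; adding the median gives 78.1 kcal/mol and leaves 0.0 kcal/mol: within the allowance. The 94 steps counted include this step.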